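`CS(=O)(=O)/[CH:3]=[CH:2]/[CH:7]=[CH2:8].O=C[CH:4]=[CH2:6]>>CS(=O)(=O)[C@H:3]1[CH:2]=[CH:7][CH2:8][C@H:4](C=O)[CH2:6]1`

`FC(F)(F)/[CH:3]=[CH:2]/[CH:7]=[CH2:8].O=C[CH:4]=[CH2:6]>>O=C[C@@H:4]1[CH2:8][CH:7]=[CH:2][C@@H:3](C(F)(F)F)[CH2:6]1`

The pair shown is made of two reactions of a single class: from left to right as drawn, a Diels-Alder reaction each time.

Both reactions share one left-hand partner, an alkene with the double bond C4-C6 and a formyl group on C4. In the methylsulfonyl member and in the trifluoromethyl member alike, this partner stands beside a chain of four carbons, with C2-C3 and C8-C7 drawn as double bonds and C7-C2 as a single bond. The right-hand side of each reaction is one molecule, built on a ring of six carbon atoms: C3, C2, C7, C8, C4 and C6. This ring holds two bonds that the left-hand side lacks: C8-C4 forms, and C3-C6 forms. No link between two atoms is gone altogether. C2-C3, C8-C7 and C4-C6 each drops to a single bond, and C7-C2 rises to a double bond. The one group changed is the group on C3: the methylsulfonyl member has a methylsulfonyl group, joined through its sulfur atom, and the trifluoromethyl member has a trifluoromethyl group, joined through its carbon atom. On the left-hand side, this group sits on a chain end, an atom of the C2-C3 double bond. On the right-hand side, it sits on the same atom, now a ring member bonded to C2 and C6. On both sides, it stands directly on an atom whose bonds change.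

Lower means further towards the negative; at 1.0 kcal/mol or less apart, two reaction energies are too close to call; the same structures, those optimised at B3LYP-D3(BJ)/def2-SVP, are used at both levels; the reaction energies compared are electronic ones, for the gas phase; for both members the reaction energy is taken between the separate, relaxed molecules of the two sides, right-hand side less left-hand side.

For the reaction energy at B3LYP-D3(BJ)/def2-SVP the calculation returns -49.8 kcal/mol for the methylsulfonyl member and -46.8 kcal/mol for the trifluoromethyl member: a difference of 3.0 kcal/mol, and the methylsulfonyl member lies lower.

The methylsulfonyl member's reaction energy at B3LYP-D3(BJ)/def2-TZVP amounts to -38.8 kcal/mol, the trifluoromethyl member's to -37.3 kcal/mol; the methylsulfonyl member's reaction energy is the lower of the two, by 1.5 kcal/mol.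

The difference, the trifluoromethyl member's reaction energy less the methylsulfonyl member's, is itself a reaction energy: that of a formal exchange, the trifluoromethyl member's reaction run forwards and the methylsulfonyl member's run backwards.

Putting B3LYP-D3(BJ)/def2-TZVP in place of B3LYP-D3(BJ)/def2-SVP shifts the methylsulfonyl member's reaction energy by +11.0 kcal/mol and the trifluoromethyl member's by +9.5 kcal/mol; the difference was +3.0 kcal/mol and becomes +1.5 kcal/mol: a change of 1.5 kcal/mol.

For 3,580 pairs from 3,825 reactions of the class, by size, reaction energies shift by 7.7 kcal/mol in the median and differences change by 0.4 kcal/mol; eight in ten differences change by no more than 0.9 kcal/mol; ranking is possible at B3LYP-D3(BJ)/def2-SVP for 2,304 pairs: at B3LYP-D3(BJ)/def2-TZVP the ranking comes out the same in 2,049, opposite in 27, too close to call in 228; this pair was itself counted.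

If the pair is a new one of this class, estimate the difference at B3LYP-D3(BJ)/def2-TZVP by the one at B3LYP-D3(BJ)/def2-SVP; eight times out of ten the two lie within 0.9 kcal/mol; of the 2,304 ranked pairs the ranking survives in 2,049; the 0.4 kcal/mol of a difference compares with 7.7 kcal/mol for a reaction energy on its own: at least double; the 0.9 kcal/mol reflects how the differences scatter, not how accurate either level is.

Carried over unchanged, this pair's difference would be off by 1.5 kcal/mol, outside the 0.9 kcal/mol allowed; at B3LYP-D3(BJ)/def2-SVP as at B3LYP-D3(BJ)/def2-TZVP, the lower reaction energy belongs to the methylsulfonyl member.

How often such an estimate holds was counted on some computed cases of the class; for further cases it may hold less often.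

The reaction energies are better taken from ωB97M-V/def2-TZVP, which on the same geometries gives -47.1 kcal/mol for the methylsulfonyl member and -47.4 kcal/mol for the trifluoromethyl member. By those values the two reaction energies are too close to rank.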